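The reactant `O[CH2:5][NH:2]/[CH:9]=[CH:3]\[C-:6]=[NH2+:4]` is an open chain. C5 is a methylene carbon that bears a hydroxyl group and is bonded to the amine nitrogen N2. N2 also carries one hydrogen and is attached to C9, which is drawn with a double bond to C3. C3 is attached in turn to C6, a carbon drawn with a negative formal charge and a double bond to N4, which carries two hydrogens and the positive formal charge. In the product `[H]/[N:2]=[CH:9]/[CH:3]=[C:6](/[NH2:4])[CH2:5]O` the hydroxymethyl group sits on C6, and no formal charges are drawn. Two bonds carry the change of connectivity: C5-N2 breaks and C5-C6 forms. The drawn multiple bonds change place along the chain as well. C9-N2 rises to a double bond, C3-C9 drops to a single bond, C6-C3 rises to a double bond, and C6-N4 drops to a single bond. The reacting atoms C5, N2, C9, C3 and C6 form a ring of five atoms at the transition state.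

The forecaster pictured the step as an internal displacement at the saturated carbon, in which the negatively charged carbon would attack while the nitrogen would depart. It reasoned that the small ring would force the angle of attack and departure away from linear. The forecaster judged the nitrogen to be a poor leaving group until the conjugated chain reorganises. The forecaster thought the attacking carbon to be soft and delocalised, so that attack should not be especially fast. The forecaster concluded that these features would keep the barrier high despite the quenching of the drawn charges. The migrating carbon was expected to be cation-like at the saddle point, with both partial bonds long. The hydroxyl lone pair might help to support that positive character. From this the forecaster inferred that the bond to nitrogen would be more broken than the bond to carbon would be made.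

How long are the two partial bonds? The calculation gives lengths of 2.26 Å for C5-N2 and 2.34 Å for C5-C6 at the transition state. On the breaking bond: the forecast of 1.95 Å for C5-N2 is 0.31 Å shorter than the calculated value. On the forming bond: the forecast of 2.15 Å for C5-C6 is 0.19 Å shorter than the calculated value.

The next question is how far each bond has come, and for that a definition is needed: by bond order is meant the Wiberg bond order in the IAO basis, by charge the IAO charge, at B3LYP-D3(BJ)/def2-SVP on the data set's geometries. The calculation gives C5-N2 with a bond order of 0.31 at the transition state and C5-C6 with a bond order of 0.40. On how far each has come: C5-N2 has made 70% of its change in bond order, and C5-C6 has made 39% of its change in bond order. On the two changing bonds: the blind forecast that C5-N2 would be further along than C5-C6 at the transition state holds: at the transition state, C5-C6 is less advanced than C5-N2. For the pair, on average the two forming and breaking bonds stand at 54% of their change in bond order at the transition state, and this is a central transition state. How much charge sits on the migrating carbon and its two partners? The calculation gives 0.04 e on C5 at the transition state, -0.44 e on N2 and -0.09 e on C6. The chain between the two partners shows C9-N2 with a bond order of 1.64, C3-C9 with a bond order of 1.28 and C6-C3 with a bond order of 1.49. The bond to the outer nitrogen appears as C6-N4 with a bond order of 1.38.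

The energies need a convention: barriers are counted from the reactant as the data set optimised it on its own; unless something else is named they are given in electronic energy, in the gas phase, at B3LYP-D3/TZVP. The energies are the RGD1 data set's own, at B3LYP-D3/TZVP; the set assigned the saddle point to this reaction with a trained classifier and reports no path followed from it at a DFT level; bond orders and charges are ours, at B3LYP-D3(BJ)/def2-SVP on the data set's geometries. The data set lists this step in the opposite direction: the side told here as the reactant is the one that it lists as the product, and the barrier told here is counted from the data set's own energies of the saddle point and of that side. For the migration of the hydroxymethyl group the calculation gives a 54.7 kcal/mol barrier in electronic energy at B3LYP-D3/TZVP in the gas phase (above the reactant as the data set optimised it on its own). On the height of the barrier: the blind forecast of 35.0 kcal/mol for the barrier in electronic energy at B3LYP-D3/TZVP in the gas phase (above the reactant as the data set optimised it on its own) lies 19.7 kcal/mol under the calculated value. For the two sides the calculation gives a reaction energy of -28.1 kcal/mol in electronic energy at B3LYP-D3/TZVP in the gas phase (between the molecules of the two sides, each as the data set optimised it on its own). For the way back the calculation gives an 82.8 kcal/mol reverse barrier in electronic energy at B3LYP-D3/TZVP in the gas phase (above the product as the data set optimised it on its own).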